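A: Read the reactant `[H]/N=[CH:3]\[CH:9](O)[C:6](C)=O` as drawn. C3 is an imine carbon: it is doubly bonded to a nitrogen that carries one hydrogen, and it bears H3. Its neighbour C9 carries a hydroxyl group and a hydrogen. C6, bonded to C9, is a ketone carbon with its oxygen and a methyl group.
B: And the product side?
A: Two molecules, `N=[C:3]=[CH:9]O` and `C[CH:6]=O`. In the second one the former H3 sits on C6, beside the same oxygen and the same methyl group.
B: Which bonds have to change, then?
A: C6-H3 forms, C3-H3 breaks and C9-C6 breaks. C9-C3 rises to a double bond, and in the product C3 holds two double bonds, one to nitrogen and one to C9.
B: H3 is on C3 in the reactant and on C6 in the product, with C9 between the two carbons. What ring does that make?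
A: H3, C3, C9 and C6 form a ring of four atoms at the transition state.
B: What would one expect from the drawings alone?
A: A forecast was made from the structures, blind to every number. The forecaster reasoned that a hydrogen bridging two carbons separated by a third would be costly, and that the orbital overlap in such a ring would be poor. It expected the hydroxyl group, the imine nitrogen and the ketone oxygen to give only some help with that cost.
B: And the geometry?
A: The forecaster reasoned that loosening C9-C6 would supply the hydride-like character needed at C3, and that it would let C6 pyramidalise toward the hydrogen. It therefore expected C9-C6 to be largely broken at the transition state. C3-H3 was expected to be stretched, with the hydrogen roughly between its two partners. By change in bond order, the forecaster judged that C9-C6 would be the more advanced of the two breaking bonds.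
B: Now the distances. Where do the three bonds stand?
A: The calculation gives C6-H3 at 1.22 Å and C3-H3 at 1.92 Å and C9-C6 at 1.63 Å at the transition state. On C3-H3: the forecast of 1.40 Å for C3-H3 came out 0.52 Å too short. On C9-C6: the forecast of 2.15 Å for C9-C6 came out 0.52 Å too long.
B: Lengths are one measure. How far has each bond come in bond order?
A: A word on the measure: bond orders are Wiberg bond orders in the IAO basis and charges are IAO charges, at B3LYP-D3(BJ)/def2-SVP on the data set's geometries. For the two breaking bonds, C3-H3 stands at 84% of its change in bond order at the transition state, and C9-C6 stands at 15% of its change in bond order. On these two bonds: the blind forecast that C9-C6 would be further along than C3-H3 at the transition state does not hold: at the transition state, C3-H3 is further along than C9-C6.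
B: And the new bond to hydrogen?
A: C6-H3 stands at 75% of its change in bond order at the transition state, and C6-H3 is further along than C9-C6 at the transition state.
B: Has C9-C3 taken on anything of its double bond?
A: The calculation gives C9-C3 with a bond order of 1.04 at the transition state.
B: Does the saddle point look like the reactant or like the products?
A: This is a central transition state, and on average the three forming and breaking bonds stand at 58% of their change in bond order at the transition state.
B: What charges do H3 and its two carbons carry there?
A: The calculation gives 0.02 e on H3, with 0.27 e on C3 and 0.21 e on C6.
B: Then the energy. How high is the barrier?
A: A convention for the energies: what follows is electronic energy at B3LYP-D3/TZVP in the gas phase wherever nothing else is named, with each barrier counted from the reactant as the data set optimised it on its own. The RGD1 data set reports no path followed from this saddle point at a DFT level; it assigned the saddle point to this reaction with a trained classifier; the energies, at B3LYP-D3/TZVP, are the set's own, and the bond orders and charges are ours, at B3LYP-D3(BJ)/def2-SVP on the set's geometries. For this step the calculation gives a barrier in electronic energy at B3LYP-D3/TZVP in the gas phase (above the reactant as the data set optimised it on its own) that comes to 88.4 kcal/mol. On the barrier: the blind forecast of 65.0 kcal/mol for the barrier in electronic energy at B3LYP-D3/TZVP in the gas phase (above the reactant as the data set optimised it on its own) came out 23.4 kcal/mol too low.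
B: How do the two sides compare?
A: For the two sides the calculation gives a reaction energy in electronic energy at B3LYP-D3/TZVP in the gas phase (between the molecules of the two sides, each as the data set optimised it on its own) that comes to 41.6 kcal/mol.
B: And the way back?
A: For the reverse reaction the calculation gives a reverse barrier in electronic energy at B3LYP-D3/TZVP in the gas phase (above the separate products, each as the data set optimised it on its own) that comes to 46.8 kcal/mol.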